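The forecaster thought of a Claisen rearrangement as soon as it saw the allyl vinyl ether on the board. Let us draw what it saw: `C[C:4]([O:9][C@H:5](C1OCCO1)[CH:1]=[CH2:3])=[CH2:8]` on the left and `C[C:4](=[O:9])[CH2:8][CH2:3]/[CH:1]=[CH:5]/C1OCCO1` on the right. Reading the two drawings against each other, O9-C5 breaks and C8-C3 forms. C4-O9 rises to a double bond and becomes the ketone carbonyl. C5-C1 rises to a double bond as well, the new alkene next to the dioxolane ring. C8-C4 drops to a single bond, and C1-C3 drops to a single bond. The reacting atoms close a ring of six at the transition state, in a chair shape.

Now the reasoning. The forecaster reasoned that the methyl group on C4 would steady some positive character at that carbon as the oxygen draws density to itself. It thought this would ease the cleavage and bring the barrier somewhat under that of the unsubstituted parent. The dioxolanyl group on C5 was thought to interfere hardly at all with the change at that carbon. For the geometry, the forecaster pictured a somewhat dissociative saddle point. The carbon-oxygen bond should be stretched clearly beyond its normal length, and the carbon-carbon bond should still be long. The forecaster argued that carbon-carbon formation would trail carbon-oxygen cleavage in fractional progress. Weighing that progress against the energy release expected from the new carbonyl group, the forecaster judged that the transition state would be central.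

We turn to the optimised saddle point, which carries a single imaginary frequency of 411i cm-1. We start with the new carbon-carbon contact, and the structure has C8-C3 measuring 2.39 Å at the transition state. On this distance, the forecast of 2.25 Å for C8-C3 was 0.14 Å too short, which counts as a hit. For scale, the same contact ends as C8-C3 measuring 1.55 Å at the product end of the path. The ether bond starts as O9-C5 measuring 1.42 Å at the reactant end of the path, and in the chair we find O9-C5 measuring 1.92 Å at the transition state. The forecast of 1.95 Å for O9-C5 was 0.03 Å too long, which counts as a hit.

How does the imaginary mode divide between these two stretches? In the calculation, of the stretching of the two forming and breaking bonds in the imaginary mode, C8-C3 makes up 51%.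

Distances are one yardstick and bond orders another, and we need a convention before using them: by bond order is meant the Wiberg bond order in the IAO basis, by charge the IAO charge, at B3LYP-D3(BJ)/def2-SVP. Counted that way, O9-C5 has covered 53% of the way to its product bond order at the transition state, and C8-C3 has covered 29% of the way to its product bond order. The four bonds that only shift their order can be read around the ring: C4-O9 with a bond order of 1.33, C5-C1 with a bond order of 1.34 and C8-C4 with a bond order of 1.52, and then C1-C3 with a bond order of 1.58. For the pair that is made and unmade, on average the two forming and breaking bonds stand at 41% of their change in bond order. As to where the saddle point lies along the way, the blind forecast that the transition state would be central holds: this is a central transition state.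

What remains is the height of the climb, and for that we fix our bookkeeping: barriers are counted from the reactant at its lowest located minimum; unless something else is named they are given in free energy (harmonic, 1 M), in the gas phase, at ωB97X-D/def2-TZVP//B3LYP-D3(BJ)/def2-SVP. The product side comes out with a reaction energy of -21.5 kcal/mol in free energy (harmonic, 1 M) between the separate, relaxed molecules of the two sides at ωB97X-D/def2-TZVP//B3LYP-D3(BJ)/def2-SVP in the gas phase. The chair itself stands for a 31.6 kcal/mol barrier in free energy (harmonic, 1 M) above the reactant at its lowest located minimum at ωB97X-D/def2-TZVP//B3LYP-D3(BJ)/def2-SVP in the gas phase. Concerning that height, the blind forecast of 27.0 kcal/mol for the barrier in free energy (harmonic, 1 M) above the reactant at its lowest located minimum at ωB97X-D/def2-TZVP//B3LYP-D3(BJ)/def2-SVP in the gas phase was 4.6 kcal/mol too low.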